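Let us start with what the drawing alone tells you. One partner is `C[S-:3]`: a sulfur atom, S3, that carries a formal negative charge and a single methyl group. The other partner is `CC(=O)[CH2:7][Br:4]`. Look at C7 there. It is a methylene carbon with two hydrogens, it holds the bromine Br4, and its other neighbour is the carbonyl carbon of an acetyl group. The reacting carbon sits directly next to a ketone.

Now compare with the products, `CC(=O)[CH2:7][S:3]C` and `[Br-:4]`. What has to happen? S3-C7 forms, and C7-Br4 breaks. The negative charge that was drawn on sulfur is drawn on bromide at the end. The methyl group on sulfur and the acetyl group on the methylene carbon are the same on both sides of the arrow.

That leaves you with the questions a drawing cannot settle. Does the path run through an intermediate or in a single sweep? Where on that path does the transition state lie? How high is it? And what do the two changing bonds look like as you walk from one end to the other?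

Take the shape of the path as the opening question: in the calculation, the path runs in one stage. Where is the top? Here the transition state comes at 9% of the stretch of the path in which the bonds change, and judged by how far the bond changes have come, the transition state is early.

To speak of heights you need a convention. Here it is, said one time for the whole walk: the level is B3LYP-D3(BJ)/ma-def2-SVP (with p functions on hydrogen) in a conductor-like polarizable continuum model of acetonitrile and the energies are given in electronic energy, unless something else is named; a barrier is counted from the complex of the two partners; the geometries were optimised in that medium too. How high is the top, then? For this substitution the computed profile has a 0.2 kcal/mol barrier in electronic energy above the complex of the two partners at B3LYP-D3(BJ)/ma-def2-SVP (with p functions on hydrogen) in a conductor-like polarizable continuum model of acetonitrile. Beside it the calculation finds a 1.7 kcal/mol barrier in electronic energy above the complex of the two partners at ωB97M-V/def2-TZVP//B3LYP-D3(BJ)/ma-def2-SVP (with p functions on hydrogen) in a conductor-like polarizable continuum model of acetonitrile.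

Now walk on along the path and keep your eyes on the methylene carbon, with sulfur on one side and bromine on the other. You need one further convention for that: bond orders are Wiberg bond orders in the IAO basis. For each bond you can ask where its change reaches the midpoint. For the bond to sulfur, S3-C7 is half changed at 46% of the stretch of the path in which the bonds change. For the bond to bromine, C7-Br4 is half changed at 34% of that stretch.

Stop next at a point in the middle of the stretch and look at both distances and both bond orders around the methylene carbon. There, 52% into the stretch of the path in which the bonds change, the electronic energy at B3LYP-D3(BJ)/ma-def2-SVP (with p functions on hydrogen) in a conductor-like polarizable continuum model of acetonitrile stands at 7.1 kcal/mol below the complex of the two partners; S3-C7 is 2.35 Å long (bond order 0.60), C7-Br4 is 2.58 Å long (0.23).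

What remains to look at? Go on almost to the product end. How much of a bond to bromine is left there, and where does the energy stand? At that place, 96% into that stretch the energy stands at -27.7 kcal/mol; S3-C7 is 1.95 Å long (bond order 0.90), C7-Br4 is 2.94 Å long (0.03).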